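`C[N+:6]([B-:5](F)(F)[CH2:4][C:8](c1cccc(Cl)c1)=[CH2:7])=[CH2:2]`

Six atoms make up the ring in which the bonds change: C2, N6, B5, C4, C8 and C7. The reaction as drawn is `C[N+:6]([B-:5](F)(F)[CH2:4][C:8](c1cccc(Cl)c1)=[CH2:7])=[CH2:2]>>C[N:6]([B:5](F)F)[CH2:2][CH2:7][C:8](c1cccc(Cl)c1)=[CH2:4]`. As drawn, from left to right, this step is a transfer of the allyl group from boron to the imine carbon within the adduct of an allylborane with an imine, over a ring of six, giving an aminoborane.

What changes along this ring? In the reactant, N6 carries a positive formal charge and B5 a negative one. N6 is double-bonded to C2, while C8, which bears the chlorophenyl group, is double-bonded to C7. C7-C2 forms and C4-B5 breaks. C8-C4 rises to a double bond, C7-C8 drops to a single bond, and N6-C2 drops to a single bond. At the saddle point, the six atoms lie roughly as in the chair form of cyclohexane, not as in its boat form.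

How high is that saddle point? The answer depends on what kind of number is meant, so the convention comes first. Energies are given in electronic energy at ωB97M-V/def2-TZVP//B3LYP-D3(BJ)/def2-SVP in the gas phase and a barrier is counted from the reactant at its lowest located minimum, unless something else is named. On that convention, the step has a barrier of 8.5 kcal/mol at ωB97M-V/def2-TZVP//B3LYP-D3(BJ)/def2-SVP in the gas phase, in electronic energy, above the reactant at its lowest located minimum.

From which point is the climb counted? The minimum at the reactant end of the path is a starting point of its own. From there, the same saddle point has a barrier of 7.1 kcal/mol at ωB97M-V/def2-TZVP//B3LYP-D3(BJ)/def2-SVP in the gas phase, in electronic energy, above the minimum at the reactant end of the path.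

What does the level of theory do to the number, with the structures left as they are? Level after level on the same structures (the saddle point and the minima on both sides, from B3LYP-D3(BJ)/def2-SVP), the barrier in electronic energy above the reactant at its lowest located minimum in the gas phase reads 3.9 kcal/mol at B3LYP-D3(BJ)/def2-SVP, 7.5 kcal/mol at M06-2X/def2-TZVP, 6.7 kcal/mol at ωB97X-D/def2-SVP, 8.1 kcal/mol at ωB97X-D/def2-TZVP and 8.5 kcal/mol at ωB97M-V/def2-TZVP.

How does each level stand against the one that produced the geometries? For the first comparison, in electronic energy in the gas phase, the change from B3LYP-D3(BJ)/def2-SVP to M06-2X/def2-TZVP//B3LYP-D3(BJ)/def2-SVP raises the barrier, counted from the reactant at its lowest located minimum, by 3.6 kcal/mol. In the second, in electronic energy in the gas phase, the change from B3LYP-D3(BJ)/def2-SVP to ωB97X-D/def2-SVP//B3LYP-D3(BJ)/def2-SVP raises the barrier, counted from the reactant at its lowest located minimum, by 2.8 kcal/mol. In the third, in electronic energy in the gas phase, the change from B3LYP-D3(BJ)/def2-SVP to ωB97X-D/def2-TZVP//B3LYP-D3(BJ)/def2-SVP raises the barrier, counted from the reactant at its lowest located minimum, by 4.2 kcal/mol.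

Where does the step lead? In the product, B5 keeps its two fluorines and stays bonded to N6, and the allyl unit now hangs from C2 through C7, with its double bond between C8 and C4.

The step has a -25.0 kcal/mol reaction energy at ωB97M-V/def2-TZVP//B3LYP-D3(BJ)/def2-SVP in the gas phase, in electronic energy, between the minima at the two ends of the path.

The geometry's own method gives a -23.4 kcal/mol reaction energy at B3LYP-D3(BJ)/def2-SVP in the gas phase, in electronic energy, between the minima at the two ends of the path.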